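In `COC(=O)OC[CH:4]=[O+:5][BH3-:1]>>COC(=O)OC[CH2:4][O:5][BH2:1]`, the reacting carbon C4 carries one hydrogen and a methylene group, and that methylene group bears one oxygen of a methyl carbonate. The carbonyl carbon of the carbonate holds a second single-bonded oxygen, and that oxygen bears the methyl group. C4 is double-bonded to O5, and O5 is bonded to B1, which holds H1 and two further hydrogens. O5 is drawn with a formal plus charge and B1 with a formal minus charge. The molecule on the left is the adduct of borane with an aldehyde, joined through the aldehyde oxygen. In the reaction, H1 moves from boron to carbon: the B1-H1 bond breaks, the H1-C4 bond forms, and C4-O5 drops to a single bond. The product is an alkoxyborane with no formal charges, in which C4 now bears two hydrogens, the former H1 among them, and B1 bears two hydrogens and O5.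

We have computed 44 reactions of this reaction's class ourselves and counted them into a card (the numbers of one class's reactions, counted together); as drawn, each of them is a hydride shift from boron to carbon in the Lewis adduct of a borane and a carbonyl compound; they all start from the adduct of an aldehyde whose formyl group stands on a CH2 group, and borane or dimethylborane, and have their barrier counted from that adduct, not from the free reactants. A barrier counts from the minimum at the reactant end of the path; all energies are electronic, at ωB97M-V/def2-TZVP//B3LYP-D3(BJ)/def2-SVP in the gas phase. The card's median barrier is 12.6 kcal/mol, and eight of ten of its barriers lie between 9.7 kcal/mol and 14.0 kcal/mol. The card checks itself: one member is left out and estimated by the median of the rest, and so each in turn; the mean miss is 1.6 kcal/mol, and for 73% of the members the estimate comes within two kcal/mol. For this reaction, left out of the count, the card says 12.5 kcal/mol. Computed, this reaction's barrier comes to 12.8 kcal/mol. Of the card's barriers eight in ten fill a range, and this one lies inside it. By 0.3 kcal/mol the estimate is too low: a miss smaller than the card's mean error, 1.6 kcal/mol. At the saddle point, the card has H1-C4 between 1.92 Å and 2.12 Å in eight of ten reactions and estimates 2.05 Å; calculated: 2.03 Å; the card has B1-H1 between 1.24 Å and 1.26 Å in eight of ten reactions and estimates 1.25 Å; calculated: 1.25 Å.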